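`O=[C:3]1[CH2:4][CH:9]=[C:8](c2ccncc2)[CH2:5][O:2]1`

Two bonds have to be broken, C4-C3 and C5-O2, and no new connection between atoms is made; the other four changes are changes of bond order between atoms that stay joined. With labels on the reacting atoms, the reaction is `O=[C:3]1[CH2:4][CH:9]=[C:8](c2ccncc2)[CH2:5][O:2]1>>O=[C:3]=[O:2].c1cc([C:8]([CH:9]=[CH2:4])=[CH2:5])ccn1`. The reactant, `O=C1CC=C(c2ccncc2)CO1`, is a cyclic ester with a six-membered ring of five carbons and one oxygen, and it carries one group, a pyridine ring. In labelled form it is `O=[C:3]1[CH2:4][CH:9]=[C:8](c2ccncc2)[CH2:5][O:2]1`.

Going round the ring from the carbonyl carbon C3, which bears the oxygen outside the ring and is bonded to the ring oxygen O2, one meets the methylene carbon C4, then C9 with its single hydrogen, then the substituted carbon C8, and then the methylene carbon C5, which closes the ring back to O2. The pyridine ring is attached to C8 through its carbon opposite the nitrogen. C4, C9 and C5 carry hydrogens alone.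

At the carbon framework, C9-C8, the double bond of the ring as drawn, drops to a single bond, while C4-C9 rises to a double bond and C8-C5 rises to a double bond. At the other end of the ring, O2-C3 rises to a double bond, and C3 departs with its two oxygens as carbon dioxide, `O=C=O`. The other product is the diene `[CH2:4]=[CH:9][C:8](=[CH2:5])c1ccncc1`, an open chain of the four carbons C4, C9, C8 and C5, with C4 and C5 as its two methylene ends. The pyridine ring stays on C8, an inner carbon of that chain, and none of its own bonds is among those that change. No hydrogen moves: each carbon of the chain keeps the hydrogens it has in the ring.

34 reactions that we have computed ourselves make up a card of this reaction's class: each, as drawn, a retro-hetero-Diels-Alder loss of carbon dioxide from a 3,6-dihydro-2-pyranone to a diene, each with a path that joins its two ends; all of them start from a 3,6-dihydro-2-pyranone with a group at position 5. At ωB97M-V/def2-TZVP//B3LYP-D3(BJ)/def2-SVP in the gas phase, all energies are electronic; a barrier counts from the minimum at the reactant end of the path. From 44.6 kcal/mol to 47.2 kcal/mol run the middle eight tenths of the card's barriers; the median of all is 46.3 kcal/mol. As an estimate for a member left out, the median of the others has a mean absolute error of 0.8 kcal/mol; for 85% of the members it lies within two kcal/mol. Made without this reaction, the estimate is 46.3 kcal/mol. The calculation gives a barrier of 46.1 kcal/mol. Against the card's middle eight tenths this barrier lies inside the span. At 0.2 kcal/mol too high, the estimate's miss is smaller than the card's mean error of 0.8 kcal/mol. At the saddle point, for C4-C3 the card's middle eight tenths run from 1.77 Å to 1.82 Å, the card's estimate is 1.79 Å, the calculated length 1.82 Å; for C5-O2 the card's middle eight tenths run from 2.13 Å to 2.18 Å, the card's estimate is 2.16 Å, the calculated length 2.14 Å. Judged by how far the bond changes have come, the transition state is central.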